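`COC(=O)C[N:2]=[N+:6]=[N-:1].C[C:4](C)=[CH2:7]>>COC(=O)C[N:2]1[N:6]=[N:1][C:4](C)(C)[CH2:7]1`

`COC(=O)C[N:2]=[N+:6]=[N-:1].C[C:4](CO)=[CH2:7]>>COC(=O)C[N:2]1[N:6]=[N:1][C@:4](C)(CO)[CH2:7]1`

Taken from left to right as drawn, each of the two reactions is a 1,3-dipolar cycloaddition of an azide to an alkene.

A single group separates the two reactions: where the methyl member has a methyl group on C4, the hydroxymethyl member has a hydroxymethyl group. The left-hand side of each member holds two molecules, and the azide is common to both: its chain N2, N6, N1 carries a formal positive charge on N6 and a formal negative charge on N1, and N2 is joined through a methylene carbon to the ester group. The second molecule is an alkene with the double bond C7-C4, where C7 is a methylene end and C4 bears two substituents: two methyl groups in the methyl member, a methyl group and a hydroxymethyl group in the hydroxymethyl member. The right-hand side of each member holds one molecule, a five-membered ring of N2, N6, N1, C4 and C7. Two bonds form, N2-C7 and N1-C4. N2-N6 drops to a single bond, and C7-C4 drops to a single bond. The formal charges are gone from the ring. The changed group stands directly on C4, an atom whose bonds change, on both sides, and its oxygen lies two bonds from C4. In the product of the hydroxymethyl member, C4 is a stereocentre, drawn as one configuration.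

Only the level changes; the reaction energies stay electronic and in the gas phase; one definition serves both members: right-hand side less left-hand side, taken between the separate, relaxed molecules of the two sides; at neither level is a structure relaxed again: reactants and products stand as optimised at B3LYP-D3(BJ)/def2-SVP; reaction energies are ranked with their signs, the more negative being the lower, and not ranked at 1.0 kcal/mol or less apart. At B3LYP/def2-SVP, -23.9 kcal/mol is computed as the reaction energy of the methyl member, -27.5 kcal/mol as that of the hydroxymethyl member, so that the hydroxymethyl member lies 3.6 kcal/mol lower. The methyl member's reaction energy at B3LYP-D3(BJ)/def2-SVP amounts to -30.8 kcal/mol, the hydroxymethyl member's to -35.5 kcal/mol: the hydroxymethyl member is lower in reaction energy by 4.7 kcal/mol. Run the hydroxymethyl member's reaction forwards and the methyl member's backwards, on paper: the energy of that exchange is the hydroxymethyl member's reaction energy less the methyl member's. From B3LYP/def2-SVP to B3LYP-D3(BJ)/def2-SVP, -6.9 kcal/mol is the shift of the methyl member's reaction energy and -8.0 kcal/mol that of the hydroxymethyl member's; the difference was -3.6 kcal/mol and becomes -4.7 kcal/mol: a change of 1.1 kcal/mol. In this class, where 837 pairs of 758 reactions are counted, one reaction energy shifts by 7.1 kcal/mol and a pair's difference by 0.6 kcal/mol (median sizes); in eight pairs out of ten the difference changes by 1.2 kcal/mol at most; a lower member is named at B3LYP/def2-SVP in 578 pairs; at B3LYP-D3(BJ)/def2-SVP that member stays lower in 501, gives way in none, and the call is too close in 77; this pair is one of the pairs counted for the class. If a further pair from the class is to be judged, the difference at B3LYP/def2-SVP serves as the estimate at B3LYP-D3(BJ)/def2-SVP, to within 1.2 kcal/mol eight times out of ten; in 501 of the 578 ranked pairs the lower member stays the same; a difference changes by 0.6 kcal/mol in the median, a reaction energy on its own shifts by 7.1 kcal/mol: at least twice as much; agreement between the two settings is counted; the accuracy of either level is a separate matter. In this pair the difference changes by 1.1 kcal/mol, within the rule's 1.2 kcal/mol; the hydroxymethyl member stays the lower member, at B3LYP/def2-SVP and at B3LYP-D3(BJ)/def2-SVP.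

How often such an estimate holds was counted on some computed cases of the class; for further cases it may hold less often.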